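The step under discussion is drawn as `c12ccccc1CCc1c(c([c:2]c3c1[C@@H]2CNCC3)OC[CH:1]=[CH2:4])O>>[c:2]12c(OC[CH:1][CH2:4]2)c(O)c2CCc3ccccc3[C@H]3CNCCc1c23`. C2 is a carbon of the benzene ring, and it is the radical centre of the reactant. One ring neighbour of C2 carries the ether oxygen of the allyl group, and the other carries a two-carbon chain that runs to the ring nitrogen. A hydroxy group stands on the ring carbon beyond the one that bears the ether oxygen. In the allyl group, C1 is the inner alkene carbon, joined to the methylene on oxygen, and C4 is the terminal methylene. The step is an attack of an aryl radical on an allyl group that makes a six-membered ring.

C4-C2 forms, and C4-C1 becomes single. The radical centre of the drawn product is C1. The discussion concerns the bond to C4 alone; attack at C1 is a different step and has no number in this case.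

Three questions are open. How long are the two bonds at the saddle point? How large is the barrier? Where does the step finish?

For the alkene, the calculation gives C4-C1 of length 1.32 Å at the path's reactant end. The saddle point shows a C4-C2 distance of 2.32 Å at the saddle, alongside a C4-C1 distance of 1.35 Å at the saddle. The closed ring has C4-C2 of length 1.52 Å at the path's product end, with C4-C1 at 1.48 Å at the end of the path.

Now the energies. Throughout what comes next, the measure is gas-phase electronic energy, from the starting minimum. Both energies and geometries were obtained with a neural network potential, OrbMol v2. The closure of the ring faces a 7.2 kcal/mol barrier. The balance of the step is a reaction energy of -37.4 kcal/mol from start to end of the path. A single initial conformer lies behind the barrier. The potential imitates ωB97M-V/def2-TZVPD.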